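Which bonds change in the step `[CH:5]#[N+:6][S-:8].C=CC(=O)[CH:7]=[CH2:3]>>C=CC(=O)[C@H:7]1[CH:5]=[N:6][S:8][CH2:3]1`, and what barrier does the calculation give for it? In `[CH:5]#[N+:6][S-:8]`, C5 carries one hydrogen beside its triple bond to N6; N6 bears the formal positive charge, and S8, bonded to N6, bears the formal negative charge. In `C=CC(=O)[CH:7]=[CH2:3]`, a ketone with a vinyl group on each side of its carbonyl carbon, C7 is the inner carbon of one vinyl group: it carries one hydrogen and is bonded directly to the carbonyl carbon. C3 is the methylene end of that same vinyl group. As drawn, from left to right, this step is a 1,3-dipolar cycloaddition of a nitrile sulfide to an alkene. The alkene here is the C7-C3 double bond; the carbonyl group and the second vinyl group stand outside the reacting atoms and keep their bonds as drawn. Two bonds form. C5-C7 joins the hydrogen-bearing carbon of the nitrile sulfide to the carbon attached to the carbonyl group, and S8-C3 joins the sulfur to the methylene end. C5-N6 goes from a triple bond as drawn to a double bond, and C7-C3 drops to a single bond. The product `C=CC(=O)[C@H:7]1[CH:5]=[N:6][S:8][CH2:3]1` holds a new five-membered ring of three carbons, one nitrogen and one sulfur, and its drawing shows no formal charges. In it C7 is a stereocentre that bears its hydrogen and the carbonyl group, C5 bears its hydrogen and a double bond to N6, S8 has single bonds to N6 and C3, and C3 is a methylene group. On geometries from B3LYP-D3(BJ)/def2-SVP throughout: electronic energies in the gas phase, with barriers from the complex of the two partners. Counted from the separated molecules this step's barrier at B3LYP/def2-SVP is 7.7 kcal/mol: the two first bind to a complex 0.8 kcal/mol below them, and it is from that complex that the climb to the saddle point starts; so the barriers here count from it. The depth of the complex is no sharp number here: in a double-zeta basis close partners borrow each other's basis functions, and that lowers both the complex and the transition state by a few kcal/mol against the separated molecules. This step's barrier reads 8.5 kcal/mol at B3LYP/def2-SVP and 6.6 kcal/mol at B3LYP-D3(BJ)/def2-SVP, a move by -1.9 kcal/mol. In its class, 667 steps computed alike, the same change comes to -2.7 kcal/mol in the median and to between -3.8 kcal/mol and -1.2 kcal/mol in eight of ten: this step lies inside that span. For a next step of this class computed alike: add the class's median to the barrier at B3LYP/def2-SVP and allow for 1.5 kcal/mol: in eight of ten or more of these steps the sum lay that near the barrier at B3LYP-D3(BJ)/def2-SVP. On this step itself 8.5 kcal/mol with the median added gives 5.8 kcal/mol, 0.8 kcal/mol from the 6.6 kcal/mol at B3LYP-D3(BJ)/def2-SVP: within that allowance; without the median added the miss is 1.9 kcal/mol; this step is one of the 667 steps counted.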